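Which bonds have to be made and broken in `COc1cccc(/[C:7]([CH:9]=[CH2:1])=[CH:5]/[CH:4]=[C:2]=O)c1>>COc1cccc([C:7]2=[CH:9][CH2:1][C:2](=O)[CH:4]=[CH:5]2)c1`? C2-C1 forms, and it is the one new bond. No bond breaks outright. The other changes are changes of order along the chain: C9-C1 drops to a single bond, C2-C4 drops to a single bond, C5-C7 drops to a single bond, C4-C5 rises to a double bond, and C7-C9 rises to a double bond.

What does the chain look like at the start? Read from the methylene end, C1 is doubly bonded to C9, C9 is singly bonded to C7, C7 is doubly bonded to C5, C5 is singly bonded to C4, and C4 is doubly bonded to C2, which also carries a double bond to oxygen. That makes six carbons in a row, with a ketene group at one end and a vinyl group at the other. Three carbon-carbon double bonds alternate with two single bonds along it.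

Where does the aryl group stand? C7 bears a benzene ring with a methoxy group meta to the point of attachment. None of the atoms of that ring carries a label. Across the double bond between C5 and C7, C4 and C9 stand on the same side, so C1 and C2, the two ends of the chain, lie on one side of that bond.

What comes out? C1 and C2 are joined, and the open chain has become a six-membered ring of C1, C2, C4, C5, C7 and C9. C2 is now a ketone carbon lying between C1 and C4, with its oxygen still doubly bonded. C1 is a ring methylene between C2 and C9. The ring double bonds lie between C4 and C5 and between C7 and C9, and C7 still bears the aryl group. No hydrogen moves: C1 has two at both ends of the reaction, and C4, C5 and C9 have one each.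

How high is the saddle point between these two structures?

Each number in a solvent rests on single points at the gas-phase geometries, in electronic energy at B3LYP-D3(BJ)/def2-SVP, and is set against the gas phase; the barrier is counted from the minimum at the reactant end of the path; up to 0.5 kcal/mol counts as about the same. The calculation finds a barrier of 6.8 kcal/mol in the gas phase.

In the conductor-like model acetonitrile lowers the barrier by 0.4 kcal/mol and toluene lowers it by 0.2 kcal/mol: both count as about the same as in the gas phase. In SMD acetonitrile lowers the barrier by 0.7 kcal/mol and toluene lowers it by 0.5 kcal/mol: the second counts as about the same as in the gas phase. The conductor-like model and SMD lie within 0.5 kcal/mol of each other in the barrier, for each solvent.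

The charges are IAO charges. The labelled atoms are the six carbons C1, C2, C4, C5, C7 and C9 of the chain as drawn, and the bonds that change at them are C2-C1, C4-C5, C7-C9, C2-C4, C5-C7 and C9-C1. At the transition state the labelled atoms bear about as much charge, signs aside, as at the reactant end of the path. In every 100 steps computed alike whose labelled atoms bear about as much charge, signs aside, at the transition state, acetonitrile in the conductor-like model lowers the barrier in 46, raises it in 18 and leaves it about the same in 36: this step belongs to the 36 with about the same barrier; in SMD acetonitrile lowers this step's barrier.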